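Put `FC(F)(F)[C:8]#[N+:3][O-:9]` and `C/[CH:4]=[CH:1]\c1ccncc1` together and there are two ways to close a ring. One molecule brings the chain C8, N3 and O9, with the trifluoromethyl group on C8. The other brings the double bond C4-C1, with a methyl group on C4 and the pyridine ring on C1.

Path 1 is drawn as `FC(F)(F)[C:8]#[N+:3][O-:9].C/[CH:4]=[CH:1]\c1ccncc1>>C[C@@H:4]1[C:8](C(F)(F)F)=[N:3][O:9][C@@H:1]1c1ccncc1`. Here C8-C4 and O9-C1 form, and the oxygen ends up on the carbon that carries the pyridine ring. Path 2 is drawn as `FC(F)(F)[C:8]#[N+:3][O-:9].C/[CH:4]=[CH:1]\c1ccncc1>>C[C@@H:4]1[O:9][N:3]=[C:8](C(F)(F)F)[C@@H:1]1c1ccncc1`. Here C8-C1 and O9-C4 form, and the oxygen ends up on the carbon that carries the methyl group. In each case two bonds form, C8-N3 drops from a triple to a double bond, and C4-C1 drops to a single bond. Both products are five-membered rings holding C4, C1, C8, N3 and O9, and they differ in which carbon is bonded to the oxygen.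

That leaves several questions open. How far have the new bonds come at each transition state? Do the two new bonds come on at an even pace, and does that differ between the paths? How high is each barrier, and which path has the lower one?

Bond orders are Wiberg bond orders in the IAO basis, at B3LYP-D3(BJ)/def2-SVP. Follow path 1 to its transition state, where the reacting atoms form a ring of five atoms. There, C8-C4 has covered 31% of the way to its product bond order at the transition state of path 1, and O9-C1 has covered 18% of the way to its product bond order. On average the two forming bonds stand at 24% of their change in bond order.

Now take path 2, whose reacting atoms also form a ring of five atoms at the transition state. Here, C8-C1 has covered 29% of the way to its product bond order at the transition state of path 2, and O9-C4 has covered 22% of the way to its product bond order. On average the two forming bonds stand at 25% of their change in bond order.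

Next comes the energy needed to reach these two structures. The setting, unless another is named: electronic energy, ωB97M-V/def2-TZVP//B3LYP-D3(BJ)/def2-SVP, the gas phase, with a barrier measured from the separated molecules. Both paths start from the same pair of molecules, and in the calculation from path 2 to path 1 the barrier in electronic energy above the separated molecules at ωB97M-V/def2-TZVP//B3LYP-D3(BJ)/def2-SVP in the gas phase goes up by 1.5 kcal/mol, from 11.2 kcal/mol to 12.7 kcal/mol. At ωB97M-V/def2-TZVP, path 2 is favoured over path 1, of the paths computed. Only part of the levels tried name the same path.

What sets the two transition states apart? Start with where each one stands on its path. The transition state is early in both paths, and the mean share of their change in bond order that the two forming bonds have made at the transition state of path 2, 25%, and that at the transition state of path 1, 24%, are about the same. How evenly do the two new bonds come in at each transition state? The synchronicity at the transition state of path 2, 0.86, is larger than that at the transition state of path 1, 0.73.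

Then there are the products, each path ending in its own ring. For these two rings, the reaction energy in electronic energy between the separate, relaxed molecules of the two sides at ωB97M-V/def2-TZVP//B3LYP-D3(BJ)/def2-SVP in the gas phase on path 1, -55.6 kcal/mol, is higher than that on path 2, -56.9 kcal/mol. A last comparison goes back to B3LYP-D3(BJ)/def2-SVP, where the barrier in electronic energy above the separated molecules at B3LYP-D3(BJ)/def2-SVP in the gas phase on path 2, 6.4 kcal/mol, and that on path 1, 6.5 kcal/mol, are about the same.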